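Bonds that have to break in `COC(=O)[C:8]1=[C:1](c2cccc(Cl)c2)[CH2:6][O:4][C:7](=O)[CH2:3]1>>COC(=O)[C:8]([C:1](c1cccc(Cl)c1)=[CH2:6])=[CH2:3].O=[C:7]=[O:4]`: C3-C7 and C6-O4. Nothing forms between atoms that start out unbonded, so all the making happens in bonds that already exist: C3-C8 rises to a double bond, C1-C6 rises to a double bond, O4-C7 rises to a double bond, and C8-C1 drops to a single bond.

Reading the reactant, `COC(=O)[C:8]1=[C:1](c2cccc(Cl)c2)[CH2:6][O:4][C:7](=O)[CH2:3]1`, for later: the ring has six atoms as drawn, C8, C1, C6, O4, C7 and C3. C8 carries the methyl ester group and C1 carries the chlorophenyl ring. C6 and C3 are the two ring methylene carbons, C7 is the carbonyl carbon, and O4 is the ring oxygen. With C3-C7 and C6-O4 broken, C7 leaves with O4 and its own carbonyl oxygen as carbon dioxide, `O=C=O`, and the four carbons C3, C8, C1 and C6 remain as the chain of the diene `C=C(C(=C)c1cccc(Cl)c1)C(=O)OC`. As drawn, from left to right, this step is a retro-hetero-Diels-Alder loss of carbon dioxide from a 3,6-dihydro-2-pyranone to a diene.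

Open points: how high is the saddle point above the reactant, what does the whole step cost, and how far do those two numbers differ from one level to the next?

The saddle point and the minima on both sides were optimised at B3LYP-D3(BJ)/def2-SVP, and every other level in these notes is a single point on those same geometries. Convention for what comes next: barriers are counted from the reactant at its lowest located minimum; unless something else is named they are given in electronic energy, in the gas phase, at B3LYP-D3(BJ)/def2-SVP.

The calculation finds a 44.3 kcal/mol barrier in electronic energy above the reactant at its lowest located minimum at B3LYP-D3(BJ)/def2-SVP in the gas phase. For the whole step, the computed figure is a reaction energy in electronic energy between the separate, relaxed molecules of the two sides at B3LYP-D3(BJ)/def2-SVP in the gas phase that comes to 3.6 kcal/mol.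

Now the level whose basis set is the one difference from the geometry's own, B3LYP-D3(BJ)/6-31G(d). Here the reactant faces a 43.1 kcal/mol barrier in electronic energy above the reactant at its lowest located minimum at B3LYP-D3(BJ)/6-31G(d)//B3LYP-D3(BJ)/def2-SVP in the gas phase. The step as a whole comes with a reaction energy in electronic energy between the separate, relaxed molecules of the two sides at B3LYP-D3(BJ)/6-31G(d)//B3LYP-D3(BJ)/def2-SVP in the gas phase that comes to 4.1 kcal/mol. Set against B3LYP-D3(BJ)/def2-SVP, B3LYP-D3(BJ)/6-31G(d)//B3LYP-D3(BJ)/def2-SVP lowers the barrier, counted from the reactant at its lowest located minimum, by 1.2 kcal/mol, both in electronic energy in the gas phase.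

Next are two levels that share one basis set and differ in their functional, taken one at a time. The first single point yields a 50.2 kcal/mol barrier in electronic energy above the reactant at its lowest located minimum at M06-2X/6-311+G(d,p)//B3LYP-D3(BJ)/def2-SVP in the gas phase. Across the whole step there is a reaction energy in electronic energy between the separate, relaxed molecules of the two sides at M06-2X/6-311+G(d,p)//B3LYP-D3(BJ)/def2-SVP in the gas phase that comes to 2.0 kcal/mol. Set against B3LYP-D3(BJ)/def2-SVP, M06-2X/6-311+G(d,p)//B3LYP-D3(BJ)/def2-SVP raises the barrier, counted from the reactant at its lowest located minimum, by 5.9 kcal/mol, both in electronic energy in the gas phase.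

The second single point, on the same saddle point and minima, yields a 47.3 kcal/mol barrier in electronic energy above the reactant at its lowest located minimum at ωB97X-D/6-311+G(d,p)//B3LYP-D3(BJ)/def2-SVP in the gas phase. Its figure for the whole step is a reaction energy in electronic energy between the separate, relaxed molecules of the two sides at ωB97X-D/6-311+G(d,p)//B3LYP-D3(BJ)/def2-SVP in the gas phase that comes to 0.9 kcal/mol. Set against B3LYP-D3(BJ)/def2-SVP, ωB97X-D/6-311+G(d,p)//B3LYP-D3(BJ)/def2-SVP raises the barrier, counted from the reactant at its lowest located minimum, by 3.0 kcal/mol, both in electronic energy in the gas phase.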